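Study notes for myself, starting from the drawings. In `Brc1ccc([C:7]#[CH:8])cc1` the triple bond runs between C7 and C8: C7 carries the benzene ring, which has bromine in the para position, and C8 carries one hydrogen. In `C1CO[BH:9]O1` the boron B9 stands in a five-membered ring, bonded to both ring oxygens, and its third bond goes to H9. The whole step as drawn: `Brc1ccc([C:7]#[CH:8])cc1.C1CO[BH:9]O1>>Brc1ccc([C:7](=[CH2:8])[B:9]2OCCO2)cc1`. Reading across, C7-B9 forms, C8-H9 forms and B9-H9 breaks, so C7 ends up carrying boron and the ring, and C8 becomes a methylene end with the former H9 on it. The product has a double bond between C7 and C8.

As drawn, from left to right, this step is a hydroboration of an alkyne by a free monomeric borane, boron and hydrogen adding to one side over four centres.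

How high is the barrier on the way there? What is the energy of the whole step? And what do these two numbers come to from one level to another? The saddle point and the minima on both sides were optimised at B3LYP-D3(BJ)/def2-SVP, and every other level here is a single point on those geometries.

What follows is electronic energy at B3LYP-D3(BJ)/def2-SVP in the gas phase, with each barrier counted from the separated molecules, wherever nothing else is named. For the crossing, the calculation has a 30.7 kcal/mol barrier at B3LYP-D3(BJ)/def2-SVP in the gas phase, in electronic energy, above the separated molecules. Across the whole step comes a reaction energy of -51.2 kcal/mol at B3LYP-D3(BJ)/def2-SVP in the gas phase, in electronic energy, between the separate, relaxed molecules of the two sides.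

Now I keep the functional of the optimisation and change only the basis set. What does the barrier come to with the next basis set? On those geometries the calculation brings a 33.1 kcal/mol barrier at B3LYP-D3(BJ)/6-31G(d)//B3LYP-D3(BJ)/def2-SVP in the gas phase, in electronic energy, above the separated molecules. Beside it goes a reaction energy of -51.4 kcal/mol at B3LYP-D3(BJ)/6-31G(d)//B3LYP-D3(BJ)/def2-SVP in the gas phase, in electronic energy, between the separate, relaxed molecules of the two sides. Noting the shift for this one: in electronic energy in the gas phase, the change from B3LYP-D3(BJ)/def2-SVP to B3LYP-D3(BJ)/6-31G(d)//B3LYP-D3(BJ)/def2-SVP raises the barrier, counted from the separated molecules, by 2.4 kcal/mol.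

And with the third basis set? On the same geometries I note a 36.8 kcal/mol barrier at B3LYP-D3(BJ)/def2-TZVP//B3LYP-D3(BJ)/def2-SVP in the gas phase, in electronic energy, above the separated molecules. For the two sides, I write down a reaction energy of -46.2 kcal/mol at B3LYP-D3(BJ)/def2-TZVP//B3LYP-D3(BJ)/def2-SVP in the gas phase, in electronic energy, between the separate, relaxed molecules of the two sides. The shift again: in electronic energy in the gas phase, the change from B3LYP-D3(BJ)/def2-SVP to B3LYP-D3(BJ)/def2-TZVP//B3LYP-D3(BJ)/def2-SVP raises the barrier, counted from the separated molecules, by 6.1 kcal/mol.

The last two levels swap the functional and stay on that third basis set. What does the next functional give? On those geometries the next entry is a 34.8 kcal/mol barrier at M06-2X/def2-TZVP//B3LYP-D3(BJ)/def2-SVP in the gas phase, in electronic energy, above the separated molecules. Its figure for the two sides is a reaction energy of -46.0 kcal/mol at M06-2X/def2-TZVP//B3LYP-D3(BJ)/def2-SVP in the gas phase, in electronic energy, between the separate, relaxed molecules of the two sides. For the record, in electronic energy in the gas phase, the change from B3LYP-D3(BJ)/def2-SVP to M06-2X/def2-TZVP//B3LYP-D3(BJ)/def2-SVP raises the barrier, counted from the separated molecules, by 4.1 kcal/mol.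

And the final functional? On the same geometries comes a 34.6 kcal/mol barrier at ωB97X-D/def2-TZVP//B3LYP-D3(BJ)/def2-SVP in the gas phase, in electronic energy, above the separated molecules. The two sides stand at a reaction energy of -48.4 kcal/mol at ωB97X-D/def2-TZVP//B3LYP-D3(BJ)/def2-SVP in the gas phase, in electronic energy, between the separate, relaxed molecules of the two sides. Last entry in these notes: in electronic energy in the gas phase, the change from B3LYP-D3(BJ)/def2-SVP to ωB97X-D/def2-TZVP//B3LYP-D3(BJ)/def2-SVP raises the barrier, counted from the separated molecules, by 3.9 kcal/mol.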